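The step is drawn as `CO[C:3]1=[CH:1][CH:8]=[CH:2]C1.c1coc(C[CH:6]=[O:7])n1>>CO[C@:3]12C[C@H:2]([CH:8]=[CH:1]1)[C@H:6](Cc1ncco1)[O:7]2`. In `CO[C:3]1=[CH:1][CH:8]=[CH:2]C1` a methoxy group sits on C3, one end of the double bond to C1; C1 is joined to C8, C8 carries the double bond to C2, and a methylene closes the five-membered ring between C2 and C3. In `[O:7]=[CH:6]Cc1ncco1` C6 is the aldehyde carbon and O7 its oxygen; a methylene links C6 to a five-membered ring that holds one oxygen and one nitrogen. The step drawn here, read from left to right, is a hetero-Diels-Alder reaction of a diene with a heterodienophile. Two bonds form, C2-C6 and C3-O7. C6-O7 drops to a single bond, C2-C8 drops to a single bond, C1-C3 drops to a single bond, and C8-C1 rises to a double bond. In `CO[C@@:3]12[CH:1]=[CH:8][C@@H:2](C1)[C@H:6](Cc1ncco1)[O:7]2` C3 carries both the methoxy oxygen and O7, and C6 keeps the methylene to the five-membered ring.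

The saddle point and the minima on both sides were optimised at B3LYP-D3(BJ)/def2-SVP, and every other level here is a single point on those structures. At the saddle point the reacting atoms form a ring of six atoms, and the shape is endo. Two questions stay open. How high is the barrier? How far does that number differ from level to level? Unless something else is named, barriers are counted from the separated molecules and given in electronic energy, in the gas phase, at B3LYP-D3(BJ)/def2-SVP.

The shifts come first. To begin, from B3LYP-D3(BJ)/def2-SVP to B3LYP/6-31G(d)//B3LYP-D3(BJ)/def2-SVP the barrier, counted from the separated molecules, rises by 7.6 kcal/mol; both barriers are in electronic energy in the gas phase. Keeping that basis set, from B3LYP-D3(BJ)/def2-SVP to B3LYP-D3(BJ)/6-31G(d)//B3LYP-D3(BJ)/def2-SVP the barrier, counted from the separated molecules, falls by 1.2 kcal/mol; both barriers are in electronic energy in the gas phase. Three levels that share another basis set remain, and for the first of them, from B3LYP-D3(BJ)/def2-SVP to PBE0-D3(BJ)/def2-TZVP//B3LYP-D3(BJ)/def2-SVP the barrier, counted from the separated molecules, moves by 0.2 kcal/mol: the two values count as about the same; both barriers are in electronic energy in the gas phase. In the same group, from B3LYP-D3(BJ)/def2-SVP to ωB97M-V/def2-TZVP//B3LYP-D3(BJ)/def2-SVP the barrier, counted from the separated molecules, rises by 3.4 kcal/mol; both barriers are in electronic energy in the gas phase. The group closes with its third level, where from B3LYP-D3(BJ)/def2-SVP to ωB97X-D/def2-TZVP//B3LYP-D3(BJ)/def2-SVP the barrier, counted from the separated molecules, rises by 5.3 kcal/mol; both barriers are in electronic energy in the gas phase.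

Now the barriers themselves, in the same order, opened by the level of the geometry. The calculation assigns the step a barrier that comes to 6.6 kcal/mol in electronic energy above the separated molecules at B3LYP-D3(BJ)/def2-SVP in the gas phase. Next comes a barrier that comes to 14.2 kcal/mol in electronic energy above the separated molecules at B3LYP/6-31G(d)//B3LYP-D3(BJ)/def2-SVP in the gas phase. Then stands a barrier that comes to 5.4 kcal/mol in electronic energy above the separated molecules at B3LYP-D3(BJ)/6-31G(d)//B3LYP-D3(BJ)/def2-SVP in the gas phase. The step also carries a barrier that comes to 6.4 kcal/mol in electronic energy above the separated molecules at PBE0-D3(BJ)/def2-TZVP//B3LYP-D3(BJ)/def2-SVP in the gas phase. Beside it stands a barrier that comes to 10.0 kcal/mol in electronic energy above the separated molecules at ωB97M-V/def2-TZVP//B3LYP-D3(BJ)/def2-SVP in the gas phase. The row closes with a barrier that comes to 11.9 kcal/mol in electronic energy above the separated molecules at ωB97X-D/def2-TZVP//B3LYP-D3(BJ)/def2-SVP in the gas phase.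

The other end of the path is the product, and the question of size returns there. The step has a -13.5 kcal/mol reaction energy in electronic energy between the separate, relaxed molecules of the two sides at B3LYP-D3(BJ)/def2-SVP in the gas phase. Next comes a -6.8 kcal/mol reaction energy in electronic energy between the separate, relaxed molecules of the two sides at B3LYP/6-31G(d)//B3LYP-D3(BJ)/def2-SVP in the gas phase. Then stands a -14.7 kcal/mol reaction energy in electronic energy between the separate, relaxed molecules of the two sides at B3LYP-D3(BJ)/6-31G(d)//B3LYP-D3(BJ)/def2-SVP in the gas phase. The step also carries a -17.2 kcal/mol reaction energy in electronic energy between the separate, relaxed molecules of the two sides at PBE0-D3(BJ)/def2-TZVP//B3LYP-D3(BJ)/def2-SVP in the gas phase. Beside it stands a -17.0 kcal/mol reaction energy in electronic energy between the separate, relaxed molecules of the two sides at ωB97M-V/def2-TZVP//B3LYP-D3(BJ)/def2-SVP in the gas phase. The row closes with a -13.2 kcal/mol reaction energy in electronic energy between the separate, relaxed molecules of the two sides at ωB97X-D/def2-TZVP//B3LYP-D3(BJ)/def2-SVP in the gas phase.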